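We begin with a ring of five atoms, the ring in which the bonds change, and we write out the reaction that closes it: `CC[C:1]#[N+:6][N-:4]C.CCC[C:9]#[N:3]>>CCC[c:9]1[n:4](C)[n:6][c:1](CC)[n:3]1`. As drawn, from left to right, this step is a 1,3-dipolar cycloaddition of a nitrile imine to a nitrile. Partner A is `CC[C:1]#[N+:6][N-:4]C`, which bears C1, N4 and N6, and partner B is `CCC[C:9]#[N:3]`, which bears N3 and C9. Reading round the ring of the product, we pass C1, N6, N4, C9 and N3, then come back to C1. Two bonds form, C1-N3 and N4-C9. As drawn, no pair of atoms comes apart. Now the groups on the reacting atoms: C1 carries an ethyl group, N4 a methyl group and C9 a propyl group, while N3 and N6 carry no group at all.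

How close are the new partners in bonding at the saddle point? The optimised structure has lengths of 2.17 Å for C1-N3 and 2.26 Å for N4-C9 at the transition state. At the other end we find a C1-N3 distance of 1.37 Å at the product end of the path and an N4-C9 distance of 1.36 Å. To follow the bonds themselves, we note that charges are IAO charges and bond orders are Wiberg bond orders in the IAO basis, at B3LYP-D3(BJ)/def2-SVP. Which of the two new bonds has come further? We read a C1-N3 bond order of 0.24 at the transition state and an N4-C9 bond order of 0.22. In terms of progress, C1-N3 has covered 19% of the way to its product bond order, and N4-C9 has covered 17% of the way to its product bond order. C1-N3 and N4-C9 are about equally far along at the transition state. Where does this point lie on the path? This is an early transition state, and the path runs in one stage.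

Which partner gives electrons? In the calculation, partner A has given up 0.06 e of charge at the transition state, and partner B has taken up 0.06 e of charge at the transition state. The frontier orbitals speak to the same question: the gap from the HOMO of partner A to the LUMO of partner B at B3LYP-D3(BJ)/def2-SVP, 6.3 eV, is smaller than the gap from the HOMO of partner B to the LUMO of partner A at B3LYP-D3(BJ)/def2-SVP, 8.6 eV.

Now we turn to energies. The level is ωB97M-V/def2-TZVP//B3LYP-D3(BJ)/def2-SVP in the gas phase and the energies are given in electronic energy, unless something else is named; a barrier is counted from the separated molecules. How high is the climb? The calculation gives a 6.8 kcal/mol barrier in electronic energy above the separated molecules at ωB97M-V/def2-TZVP//B3LYP-D3(BJ)/def2-SVP in the gas phase. What does it cost to bend each partner into shape? The electronic distortion energy of partner A at B3LYP-D3(BJ)/def2-SVP in the gas phase, 14.5 kcal/mol, is larger than that of partner B, 4.5 kcal/mol. The 14.5 kcal/mol of electronic energy to distort partner A, the 4.5 kcal/mol of electronic energy to distort partner B and the electronic interaction energy of -15.3 kcal/mol between them add up to the barrier of 3.7 kcal/mol in electronic energy above the separated molecules at B3LYP-D3(BJ)/def2-SVP in the gas phase.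

And where does the step end? The path closes with a -86.1 kcal/mol reaction energy in electronic energy between the separate, relaxed molecules of the two sides at ωB97M-V/def2-TZVP//B3LYP-D3(BJ)/def2-SVP in the gas phase.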